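Groups at the reacting atoms, straight off the drawing: `[CH:4]#[N+:7][CH2-:1].C/[CH:8]=[CH:2]/C=O>>C[C@@H:8]1[CH2:1][N:7]=[CH:4][C@H:2]1C=O`. The step drawn here, read from left to right, is a 1,3-dipolar cycloaddition of a nitrile ylide to an alkene. In the nitrile ylide `[CH:4]#[N+:7][CH2-:1]`, C4 carries one hydrogen and a triple bond to N7, which has the formal plus charge; C1 is a methylene end with the formal minus charge. In the alkene `C/[CH:8]=[CH:2]/C=O`, drawn trans, C2 bears the aldehyde group and C8 the methyl group, with one hydrogen each. Two bonds form, C4-C2 and C1-C8, and C2-C8 drops to a single bond. New in the product `C[C@@H:8]1[CH2:1][N:7]=[CH:4][C@H:2]1C=O` is a five-membered ring with N7 in it, a carbon-nitrogen double bond between N7 and C4, and no formal charges; C2 and C8 are now stereocentres. Both barriers are electronic energies in the gas phase, counted from the separated molecules, on geometries from B3LYP-D3(BJ)/def2-SVP. This step's barrier reads 9.5 kcal/mol at B3LYP/def2-SVP and 3.0 kcal/mol at B3LYP-D3(BJ)/def2-SVP, a move by -6.5 kcal/mol. Over 105 steps of the class, computed alike, that change has a median of -7.1 kcal/mol; its middle eight tenths run from -8.1 kcal/mol to -6.3 kcal/mol: this step lies inside that span. What carries over to a next step computed alike is the barrier at B3LYP/def2-SVP plus the class's median, with an allowance of 1.0 kcal/mol, as an estimate of the barrier at B3LYP-D3(BJ)/def2-SVP: of the steps counted, eight of ten or more bear that out. This step's own two misses: 6.5 kcal/mol with nothing added, 0.6 kcal/mol with the median added (2.4 kcal/mol against 3.0 kcal/mol); the second is within the allowance. The 105 steps counted include this step.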